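`C[c:6]1o[c:5](C)[cH:8][cH:2]1.c1coc(C[CH:1]=[O:9])n1`

Two methyl groups sit on the furan ring, one on C5 and one on C6, the two carbons next to the ring oxygen, and C2 and C8 each carry a hydrogen. The partner is an aldehyde: C1 is double-bonded to O9, and a methylene links C1 to an oxazole ring. The step joins them: `C[c:6]1o[c:5](C)[cH:8][cH:2]1.c1coc(C[CH:1]=[O:9])n1>>C[C@:6]12O[C@:5](C)([CH:8]=[CH:2]1)[O:9][C@@H:1]2Cc1ncco1`.

As drawn, from left to right, this step is a hetero-Diels-Alder reaction of a diene with a heterodienophile.

C6-C1 and C5-O9 are the two bonds that form, and the reacting atoms make a ring of six atoms, endo. C1-O9 drops to a single bond, C2-C8 rises to a double bond, and C6-C2 and C8-C5 drop to single bonds.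

The forecaster reasoned that the furan should be a reluctant diene that must give up its aromatic stabilization. The forecaster judged the carbonyl a poor partner with only mild activation from the oxazole side. The methyl groups should help the approach somewhat. The forecaster concluded that the barrier should sit high for an ordinary aldehyde with no catalyst. The forecaster argued that the product would trade the carbonyl pi bond and the furan's delocalization for two sigma bonds. Such cycloadducts should be only weakly bound, and a carbonyl partner should give a smaller driving force still. The reaction should therefore end only slightly downhill on the electronic surface.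

Now to the calculation: unless something else is named, barriers are counted from the separated molecules and given in electronic energy, in the gas phase, at ωB97M-V/def2-TZVP//B3LYP-D3(BJ)/def2-SVP. The saddle point has a barrier of 18.6 kcal/mol above the separated molecules, in electronic energy at ωB97M-V/def2-TZVP//B3LYP-D3(BJ)/def2-SVP in the gas phase. The blind forecast of 33.0 kcal/mol for the barrier in electronic energy above the separated molecules at ωB97M-V/def2-TZVP//B3LYP-D3(BJ)/def2-SVP in the gas phase lies 14.4 kcal/mol over the calculated value.

Zero-point energy comes next, with a barrier of 20.5 kcal/mol above the separated molecules, in electronic energy with zero-point energy at ωB97M-V/def2-TZVP//B3LYP-D3(BJ)/def2-SVP in the gas phase. Enthalpy gives a barrier of 19.6 kcal/mol above the separated molecules, in enthalpy at ωB97M-V/def2-TZVP//B3LYP-D3(BJ)/def2-SVP in the gas phase. The free-energy count brings a barrier of 34.2 kcal/mol above the separated molecules, in free energy (harmonic, 1 atm) at ωB97M-V/def2-TZVP//B3LYP-D3(BJ)/def2-SVP in the gas phase. A change of standard state gives a barrier of 32.3 kcal/mol above the separated molecules, in free energy (harmonic, 1 M) at ωB97M-V/def2-TZVP//B3LYP-D3(BJ)/def2-SVP in the gas phase.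

The treatment of low modes after Grimme gives each vibration an entropy between that of a harmonic oscillator and that of a free rotor, closer to the rotor the softer the vibration, while zero-point energy and enthalpy stay harmonic. With that treatment the figure is a barrier of 34.8 kcal/mol above the separated molecules, in free energy (low modes after Grimme, 1 atm) at ωB97M-V/def2-TZVP//B3LYP-D3(BJ)/def2-SVP in the gas phase. The same standard-state change gives a barrier of 32.9 kcal/mol above the separated molecules, in free energy (low modes after Grimme, 1 M) at ωB97M-V/def2-TZVP//B3LYP-D3(BJ)/def2-SVP in the gas phase.

Now the methods: one set of structures, the saddle point and the minima on both sides as optimised at B3LYP-D3(BJ)/def2-SVP, gives a barrier in electronic energy above the separated molecules in the gas phase of 16.9 kcal/mol at B3LYP-D3(BJ)/def2-SVP, 21.0 kcal/mol at B3LYP-D3(BJ)/def2-TZVP, 19.6 kcal/mol at ωB97X-D/6-311+G(d,p), 18.0 kcal/mol at ωB97X-D/def2-SVP and 18.6 kcal/mol at ωB97M-V/def2-TZVP. Set against the geometry's own level, in electronic energy in the gas phase, the change from B3LYP-D3(BJ)/def2-SVP to B3LYP-D3(BJ)/def2-TZVP//B3LYP-D3(BJ)/def2-SVP raises the barrier, counted from the separated molecules, by 4.1 kcal/mol. Likewise, in electronic energy in the gas phase, the change from B3LYP-D3(BJ)/def2-SVP to ωB97X-D/6-311+G(d,p)//B3LYP-D3(BJ)/def2-SVP raises the barrier, counted from the separated molecules, by 2.7 kcal/mol. In electronic energy in the gas phase, the change from B3LYP-D3(BJ)/def2-SVP to ωB97X-D/def2-SVP//B3LYP-D3(BJ)/def2-SVP raises the barrier, counted from the separated molecules, by 1.1 kcal/mol.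

Solvent comes last. Going from the gas phase to a conductor-like polarizable continuum model of acetonitrile at B3LYP-D3(BJ)/def2-SVP, in electronic energy, raises the barrier, counted from the separated molecules, by 1.4 kcal/mol. Going from the gas phase to the SMD (solvation model based on density) continuum model of acetonitrile at B3LYP-D3(BJ)/def2-SVP, in electronic energy, raises the barrier, counted from the separated molecules, by 2.3 kcal/mol. Going from the gas phase to a conductor-like polarizable continuum model of toluene at B3LYP-D3(BJ)/def2-SVP, in electronic energy, moves the barrier, counted from the separated molecules, by 0.8 kcal/mol: the two values count as about the same. Going from the gas phase to the SMD (solvation model based on density) continuum model of toluene at B3LYP-D3(BJ)/def2-SVP, in electronic energy, raises the barrier, counted from the separated molecules, by 1.6 kcal/mol.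

The path closes with a 2.3 kcal/mol reaction energy between the minima at the two ends of the path, in electronic energy at ωB97M-V/def2-TZVP//B3LYP-D3(BJ)/def2-SVP in the gas phase. A second figure is a 9.5 kcal/mol reaction energy between the minima at the two ends of the path, in electronic energy at B3LYP-D3(BJ)/def2-SVP in the gas phase. A third is a -4.6 kcal/mol reaction energy between the separate, relaxed molecules of the two sides, in electronic energy at ωB97M-V/def2-TZVP//B3LYP-D3(BJ)/def2-SVP in the gas phase. The blind forecast of -5.0 kcal/mol for the reaction energy in electronic energy between the separate, relaxed molecules of the two sides at ωB97M-V/def2-TZVP//B3LYP-D3(BJ)/def2-SVP in the gas phase lies 0.4 kcal/mol under the calculated value and counts as a hit.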